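The forecaster could see the two structures and the bonds that must form. It could see no energy, no distance and no charge from any calculation.

The step as drawn is `C=C[N:7]=[N+:4]=[N-:5].CN(C)[C:2]#[C:9]C>>C=C[n:7]1[n:4][n:5][c:9](C)[c:2]1N(C)C`.

The step drawn here, read from left to right, is a 1,3-dipolar cycloaddition of an azide to an alkyne.

Partner A is `C=C[N:7]=[N+:4]=[N-:5]`, which bears N4, N5 and N7, and partner B is `C[C:9]#[C:2]N(C)C`, which bears C2 and C9.

Partner A carries a vinyl group on N7, N4 stands in the middle of the nitrogen chain and N5 is its free end. Partner B has a triple bond between C2 and C9, with a dimethylamino group on C2 and a methyl group on C9. N7-C2 and N5-C9 form as new bonds. The product holds a five-membered ring. In that product N7 keeps the vinyl group, C2 keeps the dimethylamino group and C9 keeps the methyl group.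

What should happen as the partners meet? From the dimethylamino group on C2 one would expect a polarised triple bond, with C9 as the nucleophilic end and C2 as the electrophilic end. The forecaster reasoned that N5 would be the electrophilic end of partner A and N7 the nucleophilic one. The forecaster concluded that C9 should attack N5 ahead of the closing of N7-C2. It expected N5-C9 to be the shorter contact at the transition state and N7-C2 to trail it.

How high should the climb be? The forecaster argued that the filled orbital of partner B should lie close to the empty orbital of partner A. That small gap should hold the barrier down.

And how should the saddle point look? The forecaster judged that its geometry would stay closer to the separated partners than to the product. It concluded that the transition state would be early.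

What kind of path does the calculation trace? The path has a single stage, and the saddle point on it carries a single imaginary frequency of 354i cm-1.

How long is N7-C2 there? The optimised structure has an N7-C2 distance of 2.70 Å at the transition state, set beside an N7-C2 distance of 1.39 Å at the product end of the path. The blind forecast of 2.55 Å for N7-C2 at the transition state turned out 0.15 Å too short, which counts as a hit.

And N5-C9? Here the computed geometry holds an N5-C9 distance of 1.92 Å, with an N5-C9 distance of 1.37 Å at the product end of the path for comparison. The blind forecast of 2.05 Å for N5-C9 at the transition state turned out 0.13 Å too long, which counts as a hit.

Distances leave one question open. By bond order is meant the Wiberg bond order in the IAO basis, by charge the IAO charge, at B3LYP-D3(BJ)/def2-SVP. How far has each bond come on its way to the product? The saddle point has N7-C2 with a bond order of 0.11 at the transition state and N5-C9 with a bond order of 0.44. The same structure also holds N4-N5 with a bond order of 2.01 and C2-C9 with a bond order of 2.27. N7-C2 has covered 9% of the way to its product bond order, and N5-C9 has covered 34% of the way to its product bond order. On average the two forming bonds stand at 21% of their change in bond order. The blind forecast that the transition state would be early holds: the saddle point is early. Of the stretching of the two forming bonds in the imaginary mode, N5-C9 makes up 90%. Along the path N7-C2 lags behind N5-C9.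

What remains is the energy of the step. Here the level is ωB97X-D/def2-TZVP//B3LYP-D3(BJ)/def2-SVP in the gas phase, energies are told in electronic energy with zero-point energy and a barrier is measured from the complex of the two partners, save where something else is named. The whole step carries a -62.2 kcal/mol reaction energy at ωB97X-D/def2-TZVP//B3LYP-D3(BJ)/def2-SVP in the gas phase, in electronic energy with zero-point energy, between the minima at the two ends of the path.

How high is the climb? Keeping the structures of the saddle point and of the minima on both sides as B3LYP-D3(BJ)/def2-SVP gave them, the barrier in electronic energy with zero-point energy above the complex of the two partners in the gas phase is 13.3 kcal/mol at B3LYP-D3(BJ)/def2-SVP, 16.9 kcal/mol at M06-2X/6-31G(d), 20.6 kcal/mol at M06-2X/def2-TZVP, 19.0 kcal/mol at ωB97M-V/def2-TZVP and 19.5 kcal/mol at ωB97X-D/def2-TZVP. The blind forecast of 12.0 kcal/mol for the barrier in electronic energy with zero-point energy above the complex of the two partners at ωB97X-D/def2-TZVP//B3LYP-D3(BJ)/def2-SVP in the gas phase turned out 7.5 kcal/mol too low.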